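Two bonds have to be made in `N#CC[N:1]=[N+:4]=[N-:6].CC(C)OC[C:3]#[CH:7]>>CC(C)OC[c:3]1[n:6][n:4][n:1](CC#N)[cH:7]1`: N1-C7 and N6-C3, and the drawing shows none broken. N1, which carries the cyanomethyl group, has to meet the terminal alkyne carbon C7. The terminal nitrogen N6 has to meet C3, which carries the side chain with the ether oxygen. The product carries a ring of five atoms. As drawn, from left to right, this step is a 1,3-dipolar cycloaddition of an azide to an alkyne.

What has to be known before anyone quotes a barrier for this step? Which energy is meant, and from which starting point is it counted? Throughout, unless the sentence names something else, read every energy as electronic energy at ωB97M-V/def2-TZVP on geometries from B3LYP-D3(BJ)/def2-SVP in the gas phase and every barrier as measured from the separated molecules. The saddle point carries a barrier of 17.6 kcal/mol in electronic energy above the separated molecules at ωB97M-V/def2-TZVP//B3LYP-D3(BJ)/def2-SVP in the gas phase.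

Is that the whole answer? What happens once the vibrations enter? With zero-point energy, the saddle point carries a barrier of 18.3 kcal/mol in electronic energy with zero-point energy above the separated molecules at ωB97M-V/def2-TZVP//B3LYP-D3(BJ)/def2-SVP in the gas phase. Enthalpy is the next kind to ask about, and the calculation reports a barrier of 18.0 kcal/mol in enthalpy above the separated molecules at ωB97M-V/def2-TZVP//B3LYP-D3(BJ)/def2-SVP in the gas phase. And free energy, with every mode treated as harmonic? There the saddle point carries a barrier of 29.8 kcal/mol in free energy (harmonic, 1 atm) above the separated molecules at ωB97M-V/def2-TZVP//B3LYP-D3(BJ)/def2-SVP in the gas phase.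

How far can the softest vibrations be trusted in that count? The treatment of low modes after Grimme gives each vibration an entropy between that of a harmonic oscillator and that of a free rotor, the closer to the rotor the softer the vibration, while zero-point energy and enthalpy stay harmonic. With this treatment the calculation arrives at a barrier of 31.3 kcal/mol in free energy (low modes after Grimme, 1 atm) above the separated molecules at ωB97M-V/def2-TZVP//B3LYP-D3(BJ)/def2-SVP in the gas phase.

What does the standard state contribute? Changing it in the harmonic count brings a barrier of 27.9 kcal/mol in free energy (harmonic, 1 M) above the separated molecules at ωB97M-V/def2-TZVP//B3LYP-D3(BJ)/def2-SVP in the gas phase. For the low modes after Grimme, the same change brings a barrier of 29.4 kcal/mol in free energy (low modes after Grimme, 1 M) above the separated molecules at ωB97M-V/def2-TZVP//B3LYP-D3(BJ)/def2-SVP in the gas phase.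

Every one of these counts begins at the separated molecules. Is that the right place to begin? The two partners also form a complex, a minimum of its own at the reactant end of the path. Counted from there, the same saddle point carries a barrier of 23.0 kcal/mol in electronic energy above the complex of the two partners at ωB97M-V/def2-TZVP//B3LYP-D3(BJ)/def2-SVP in the gas phase. The free-energy count from that complex comes out as a barrier of 23.7 kcal/mol in free energy (low modes after Grimme, 1 M) above the complex of the two partners at ωB97M-V/def2-TZVP//B3LYP-D3(BJ)/def2-SVP in the gas phase.

How far apart do the two zeros lie at the level used for the geometries? Counted from the complex of the two partners the barrier in electronic energy at B3LYP-D3(BJ)/def2-SVP in the gas phase is 7.4 kcal/mol higher than counted from the separated molecules. The depth of the complex is no sharp number here: in a double-zeta basis close partners borrow each other's basis functions, and that lowers both the complex and the transition state by a few kcal/mol against the separated molecules.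

Where does the step lead? The step has a -68.8 kcal/mol reaction energy in electronic energy between the minima at the two ends of the path at B3LYP-D3(BJ)/def2-SVP in the gas phase. It shows a -70.0 kcal/mol reaction energy in electronic energy between the minima at the two ends of the path at ωB97M-V/def2-TZVP//B3LYP-D3(BJ)/def2-SVP in the gas phase.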